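I start with the drawing: `C[CH:4]=[N+:5]=[N-:6].COC(=O)[C:8]#[N:2]>>COC(=O)[C:8]1=[N:2][N:6]=[N:5][C@@H:4]1C`. C4 carries a methyl group and one hydrogen, and N5 stands between C4 and N6. C8 carries the ester group, and N2 is the nitrogen of the cyano group, with no other substituent. Partner A is `C[CH:4]=[N+:5]=[N-:6]`, which bears C4, N5 and N6, and partner B is `COC(=O)[C:8]#[N:2]`, which bears N2 and C8. The step drawn here, read from left to right, is a 1,3-dipolar cycloaddition of a diazo compound to a nitrile.

Now I count what must change. Two bonds form, C4-C8 and N6-N2, and they close a ring of five atoms. C4-N5 drops to a single bond. C8-N2 is drawn triple in partner B and double in the product. That gives me my list of questions. Which new bond moves first? How far has each one come at the transition state? Does anything form between the two ends of the path? Which partner gives electrons? How high is the climb, and where does the step end? I take them in turn.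

I begin with geometry. The optimised structure has lengths of 2.02 Å for C4-C8 and 2.46 Å for N6-N2 at the transition state. Next I fix my terms: by bond order is meant the Wiberg bond order in the IAO basis, by charge the IAO charge, at B3LYP-D3(BJ)/def2-SVP. The bond order of C4-C8 at the transition state, 0.41, is larger than that of N6-N2, 0.22. Along the path C4-C8 changes before N6-N2. I want percentages for the same two bonds. C4-C8 has made 41% of its change in bond order at the transition state, and N6-N2 has made 21% of its change in bond order. I place the point on the path with one plain statement: this is an early transition state. On my question about anything in between, the path runs in one stage.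

Now the electrons. Which way do they go? Partner A has given up 0.26 e of charge at the transition state, and partner B has taken up 0.26 e of charge at the transition state.

That leaves the energy. Unless something else is named, an energy here is a free energy (harmonic, 1 M) at ωB97M-V/def2-TZVP on geometries from B3LYP-D3(BJ)/def2-SVP in the gas phase, and a barrier is counted from the complex of the two partners. For the climb, the calculation gives a barrier in free energy (harmonic, 1 M) above the complex of the two partners at ωB97M-V/def2-TZVP//B3LYP-D3(BJ)/def2-SVP in the gas phase that comes to 18.2 kcal/mol. I finish with the end of the step, which comes out as a -12.1 kcal/mol reaction energy in free energy (harmonic, 1 M) between the minima at the two ends of the path at ωB97M-V/def2-TZVP//B3LYP-D3(BJ)/def2-SVP in the gas phase.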